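I start from the drawing: `C=C[C:9]([CH:1]=[CH2:7])=[O:4].C/[CH:3]=[CH:6]/C>>C=C[C:9]1=[CH:1][CH2:7][C@H:3](C)[C@@H:6](C)[O:4]1`. On the left, C9 is a carbonyl carbon. It holds O4 by a double bond, and it carries two vinyl groups. I label one of them by its atoms: C1 sits on C9, and C1 is double-bonded to C7, a methylene end. The other vinyl group has no labels. I read O4, C9, C1 and C7 as one chain of four atoms, with double, single and double bonds in a row. The partner is `C/[CH:3]=[CH:6]/C`. Its C3 and C6 share a double bond, and each of them bears one methyl group. Nothing else sits on those two carbons except hydrogen.

The step drawn here, read from left to right, is a hetero-Diels-Alder reaction of a heterodiene with an alkene.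

Now I compare the two sides. Two bonds form: C7-C3 and O4-C6. The ends of the chain are C7 and O4, so the two carbons of the partner bridge them and a ring closes. The product is a six-membered ring with one oxygen in it. I walk round that ring: O4, C9, C1, C7, C3, C6, and back to O4. C9-O4 drops to a single bond. C1-C9 rises to a double bond. C7-C1 drops to a single bond, and so does C3-C6. The methyl groups stay on C3 and C6. The unlabelled vinyl group stays on C9.

That settles the drawing. I fix my terms now. Here the level is B3LYP-D3(BJ)/def2-SVP in the gas phase, energies are told in electronic energy and a barrier is measured from the complex of the two partners, save where something else is named. By bond order is meant the Wiberg bond order in the IAO basis, by charge the IAO charge.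

Where on the path does the transition state lie? The transition state lies at 46% of the stretch of the path in which the bonds change.

What do C7-C3 and O4-C6 look like at that point? Once 46% of the stretch of the path in which the bonds change lies behind, the electronic energy at B3LYP-D3(BJ)/def2-SVP in the gas phase has come to 20.7 kcal/mol above the complex of the two partners; C7-C3 measures 2.01 Å (bond order 0.49), O4-C6 measures 2.21 Å (0.28).

How high is the barrier? The calculation gives a 20.7 kcal/mol barrier at B3LYP-D3(BJ)/def2-SVP in the gas phase, in electronic energy, above the complex of the two partners. Beside it stands a 25.4 kcal/mol barrier at ωB97M-V/def2-TZVP//B3LYP-D3(BJ)/def2-SVP in the gas phase, in electronic energy, above the complex of the two partners.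

Is this transition state early or late? Early or late is judged here by the bond orders: on average the two forming bonds have come 39% of their way at the transition state (early under 40%, late over 60%), which makes it early; the place on the way, in per cent of the stretch, is a second measure. The path has a single stage.

I go on to C7-C3 and O4-C6 once more, on the product side of the transition state. Once 98% of the stretch of the path in which the bonds change lies behind, the electronic energy at B3LYP-D3(BJ)/def2-SVP in the gas phase has come to 13.8 kcal/mol below the complex of the two partners; C7-C3 measures 1.56 Å (bond order 0.97), O4-C6 measures 1.60 Å (0.84).

The point at 98% of that stretch is not the path's end: its energy stands 15.7 kcal/mol above the minimum at the product end of the path. The step as drawn carries a -29.5 kcal/mol reaction energy at B3LYP-D3(BJ)/def2-SVP in the gas phase, in electronic energy, between the minima at the two ends of the path.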